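A forecaster working without a calculation has a limited view of this case. It could see the two structures, the bonds that change, the level and the medium. It could see no energy, no length and no bond order from the calculation.

The step is `O=[N+]([O-])[C:6](=[CH2:8])[CH2:7][S:2][C:4]#[N:3]>>O=[N+]([O-])[C:6]([CH2:8][N:3]=[C:4]=[S:2])=[CH2:7]`.

The step drawn here, read from left to right, is a [3,3]-sigmatropic rearrangement of an allylic cyanate or thiocyanate to an isocyanate or isothiocyanate.

The drawn structures give the connectivity. In the reactant a nitro group sits on C6, and C6 has a double bond to the methylene end C8 and a single bond to C7. C7 is bonded to S2, S2 is bonded to the cyano carbon C4, and C4 has a triple bond to N3. Across the step N3-C8 forms and S2-C7 breaks. C6-C8 drops to a single bond, and C7-C6 rises to a double bond. C4-S2 rises to a double bond, and N3-C4 ends as a double bond of the isothiocyanate. The six atoms C8, C6, C7, S2, C4 and N3 form the ring of the transition state.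

The forecaster reasoned that the main effect of the nitro group on C6 would be electronic. It argued that the group should withdraw density from the allyl fragment. The forecaster expected the soft sulfur to leave with considerable charge separation, and it reasoned that the nitro group would disfavour the allyl-cation-like character of that departure. The forecaster concluded that the barrier should be somewhat higher than for a plain allyl thiocyanate. For the geometry it expected S2-C7 to be well stretched, since sulfur bonds should lengthen readily. The forming N3-C8 bond was expected to be still long. The forecaster assumed that the isothiocyanate would be the more stable isomer, so the transition state should not be pushed far toward product. It reasoned that this effect and the dissociative tendency of the sulfur bond should counterbalance, and it concluded that the transition state would be central.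

Energies now enter the account. The setting, unless another is named: free energy (low modes after Grimme, 1 M), ωB97M-V/def2-TZVP//B3LYP-D3(BJ)/def2-SVP, the gas phase, with a barrier measured from the reactant at its lowest located minimum.

For this step the calculation gives a barrier of 26.8 kcal/mol above the reactant at its lowest located minimum, in free energy (low modes after Grimme, 1 M) at ωB97M-V/def2-TZVP//B3LYP-D3(BJ)/def2-SVP in the gas phase. The blind forecast of 27.0 kcal/mol for the barrier in free energy (low modes after Grimme, 1 M) above the reactant at its lowest located minimum at ωB97M-V/def2-TZVP//B3LYP-D3(BJ)/def2-SVP in the gas phase turned out 0.2 kcal/mol too high, which counts as a hit.

Between the two ends of the step stands a reaction energy of -3.0 kcal/mol between the reactant and the product, each at its lowest located minimum, in free energy (low modes after Grimme, 1 M) at ωB97M-V/def2-TZVP//B3LYP-D3(BJ)/def2-SVP in the gas phase.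

The saddle point carries a single imaginary frequency of 314i cm-1, and the path runs in one stage.

The geometry comes next. The breaking bond starts from an S2-C7 distance of 1.86 Å at the reactant end of the path, and the optimised saddle point has an S2-C7 distance of 2.46 Å at the transition state. The forecast of 2.45 Å for S2-C7 turned out 0.01 Å too short, which counts as a hit.

The product end places the new bond at an N3-C8 distance of 1.43 Å at the product end of the path, and the saddle point has an N3-C8 distance of 2.06 Å at the transition state. The forecast of 2.10 Å for N3-C8 turned out 0.04 Å too long, which counts as a hit.

Turning to the motion across the saddle point, of the stretching of the two forming and breaking bonds in the imaginary mode, N3-C8 makes up 69%.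

A description of the electrons needs its terms defined: charges are IAO charges and bond orders are Wiberg bond orders in the IAO basis, at B3LYP-D3(BJ)/def2-SVP. The two bonds drawn as forming and breaking show an N3-C8 bond order of 0.35 at the transition state and an S2-C7 bond order of 0.41. Within the allyl fragment the saddle point has a C7-C6 bond order of 1.44 and a C6-C8 bond order of 1.40. The thiocyanate fragment has a C4-S2 bond order of 1.50 and an N3-C4 bond order of 2.40.

On the sulfur atom the two points compare as a charge of 0.26 e on S2 at the reactant end of the path and a charge of 0.06 e on S2 at the transition state. The carbon that is bonded to it in the reactant has a charge of -0.32 e on C7 at the reactant end of the path and a charge of -0.22 e on C7 at the transition state.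

How far the reacting bonds have come is the remaining question. N3-C8 has made 35% of its change in bond order, and S2-C7 has made 57% of its change in bond order. The two forming and breaking bonds have made 46% of their change in bond order on average, with a synchronicity of 0.76 at the transition state.

The blind forecast that the transition state would be central holds: this is a central transition state.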